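The forecaster thought at once of a four-membered ring built from two cumulated carbons and an alkene. The drawn structures say this much: `CS[CH:8]=[C:4]=O.CCO[CH:6]=[CH2:1]>>CCO[C@@H:6]1[C:4](=O)[C@@H:8](SC)[CH2:1]1`. C8-C1 forms and C4-C6 forms, and the product is a four-membered ketone ring that bears an ethoxy group and a methylthio group.

The forecaster reasoned that C4 would be the attacking centre of the ketene and that its bond to the alkene would develop while the other one waited. It expected C4-C6 to be the short contact at the saddle point and C8-C1 to be a long one, since the forecaster thought the sulfur group on C8 would steady charge there. The forecaster argued that the ethoxy group should make the alkene a willing giver of electrons, and that the methylthio group should take something away from the ketene's appetite. The forecaster assumed that bringing two molecules into one would cost free energy on top, and it guessed a barrier that thermal conditions could reach. The forecaster pictured the ketene as still close to linear at the saddle point, so it judged that the transition state would be early.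

What has to be known before any of this can be weighed? The names come to begin with: partner A is `CS[CH:8]=[C:4]=O`, which bears C4 and C8, and partner B is `[CH2:1]=[CH:6]OCC`, which bears C1 and C6.

Which distances does the optimised saddle point have? The ring-closing contact at the sulfur-bearing carbon appears as C8-C1 measuring 2.61 Å at the transition state. The forecast of 2.85 Å for C8-C1 came out 0.24 Å too long. The contact at the carbonyl carbon is found as C4-C6 measuring 1.76 Å. On this second distance, the forecast of 2.02 Å for C4-C6 came out 0.26 Å too long. For scale, the finished ring has C8-C1 measuring 1.56 Å at the product end of the path and C4-C6 measuring 1.56 Å.

A distance alone does not tell how much bonding is there. A convention is needed for that: charges are IAO charges and bond orders are Wiberg bond orders in the IAO basis, at B3LYP-D3(BJ)/def2-SVP. With it in hand, C8-C1 has made 21% of its change in bond order at the transition state, and C4-C6 has made 63% of its change in bond order. How does that look when both are weighed at once? In the calculation, the two forming bonds have made 42% of their change in bond order on average. Where on the path does the saddle point then stand? The blind forecast that the transition state would be early does not hold: the saddle point is central.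

Does charge pass between the molecules? By the computed charges, partner B has given up 0.20 e of charge at the transition state. The orbitals speak to the direction as well: the gap from the HOMO of partner A to the LUMO of partner B at B3LYP-D3(BJ)/def2-SVP, 7.3 eV, is larger than the gap from the HOMO of partner B to the LUMO of partner A at B3LYP-D3(BJ)/def2-SVP, 4.7 eV.

How high is the climb? That question needs a convention too: energies are given in free energy (harmonic, 1 M) at ωB97M-V/def2-TZVP//B3LYP-D3(BJ)/def2-SVP in the gas phase, unless something else is named, and a barrier is counted from the separated molecules. What does it cost to bend each molecule into its shape at the saddle point, and what comes back? The decomposition says that the 30.1 kcal/mol of electronic energy to distort partner A, the 12.1 kcal/mol of electronic energy to distort partner B and the electronic interaction energy of -24.6 kcal/mol between them add up to the barrier of 17.6 kcal/mol in electronic energy above the separated molecules at B3LYP-D3(BJ)/def2-SVP in the gas phase. Does a surrounding medium change the climb? According to the model, going from the gas phase to the SMD (solvation model based on density) continuum model of acetonitrile at B3LYP-D3(BJ)/def2-SVP, in electronic energy, lowers the barrier, counted from the separated molecules, by 2.0 kcal/mol. The figure that the verdict addresses is a barrier in free energy (harmonic, 1 M) above the separated molecules at ωB97M-V/def2-TZVP//B3LYP-D3(BJ)/def2-SVP in the gas phase that comes to 38.1 kcal/mol. Set against it, the blind forecast of 24.0 kcal/mol for the barrier in free energy (harmonic, 1 M) above the separated molecules at ωB97M-V/def2-TZVP//B3LYP-D3(BJ)/def2-SVP in the gas phase came out 14.1 kcal/mol too low.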